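The bonds at stake in `Br[c:9]1o[cH:6][cH:3][cH:5]1.COC(OC)[CH:1]=[O:7]>>COC(OC)[C@@H:1]1[C@:9]2(Br)O[C@@H:6]([CH:3]=[CH:5]2)[O:7]1` are C9-C1 and C6-O7, two bonds that form between the two molecules. C9 is the ring carbon of `Br[c:9]1[cH:5][cH:3][cH:6]o1` that bears the bromine, and C6 is the ring carbon on the other side of the ring oxygen. C1 and O7 are the carbon and oxygen of the aldehyde group of `COC([CH:1]=[O:7])OC`, and C1 carries the dimethoxymethyl group. Nothing is severed outright: C1-O7 drops to a single bond, C9-C5 and C3-C6 each drop to a single bond, and C5-C3 rises to a double bond. The product `COC(OC)[C@H:1]1[O:7][C@@H:6]2[CH:3]=[CH:5][C@@:9]1(Br)O2` keeps the bromine on C9.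

The step drawn here, read from left to right, is a hetero-Diels-Alder reaction of a diene with a heterodienophile.

At the saddle point the reacting atoms form a ring of six atoms, and the shape is exo. The saddle point and the minima on both sides were optimised at B3LYP-D3(BJ)/def2-SVP, and each other level is a single point on those geometries. How high is the barrier on these geometries, and how far does that number differ from one level to another? What does the reaction energy come to at each level?

The level is B3LYP-D3(BJ)/def2-SVP in the gas phase, the energies are given in electronic energy and a barrier is counted from the separated molecules, unless something else is named. For the geometry's own level, the calculation gives a barrier of 20.1 kcal/mol in electronic energy above the separated molecules at B3LYP-D3(BJ)/def2-SVP in the gas phase. On those geometries, with the basis set changed, the next level comes to a barrier of 19.0 kcal/mol in electronic energy above the separated molecules at B3LYP-D3(BJ)/6-31G(d)//B3LYP-D3(BJ)/def2-SVP in the gas phase. On that same basis set and the same geometries, another functional yields a barrier of 19.4 kcal/mol in electronic energy above the separated molecules at M06-2X/6-31G(d)//B3LYP-D3(BJ)/def2-SVP in the gas phase. The last level on those geometries, with the basis set of the optimisation, has a barrier of 16.9 kcal/mol in electronic energy above the separated molecules at PBE0-D3(BJ)/def2-SVP//B3LYP-D3(BJ)/def2-SVP in the gas phase.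

Between the two sides of the step, the geometry's own level has a 0.5 kcal/mol reaction energy in electronic energy between the separate, relaxed molecules of the two sides at B3LYP-D3(BJ)/def2-SVP in the gas phase. On those geometries, the level with the changed basis set yields a -1.4 kcal/mol reaction energy in electronic energy between the separate, relaxed molecules of the two sides at B3LYP-D3(BJ)/6-31G(d)//B3LYP-D3(BJ)/def2-SVP in the gas phase. The remaining two levels on the same geometries come to a -7.0 kcal/mol reaction energy in electronic energy between the separate, relaxed molecules of the two sides at M06-2X/6-31G(d)//B3LYP-D3(BJ)/def2-SVP in the gas phase and a -7.0 kcal/mol reaction energy in electronic energy between the separate, relaxed molecules of the two sides at PBE0-D3(BJ)/def2-SVP//B3LYP-D3(BJ)/def2-SVP in the gas phase.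

How far does the barrier at each other level lie from that of the geometry's own level? Taking the levels in the same order, from B3LYP-D3(BJ)/def2-SVP to B3LYP-D3(BJ)/6-31G(d)//B3LYP-D3(BJ)/def2-SVP the barrier, counted from the separated molecules, falls by 1.1 kcal/mol; both barriers are in electronic energy in the gas phase. Next, from B3LYP-D3(BJ)/def2-SVP to M06-2X/6-31G(d)//B3LYP-D3(BJ)/def2-SVP the barrier, counted from the separated molecules, moves by 0.7 kcal/mol: the two values count as about the same; both barriers are in electronic energy in the gas phase. Finally, from B3LYP-D3(BJ)/def2-SVP to PBE0-D3(BJ)/def2-SVP//B3LYP-D3(BJ)/def2-SVP the barrier, counted from the separated molecules, falls by 3.2 kcal/mol; both barriers are in electronic energy in the gas phase.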